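The bonds to make and break can be read from `C[B:8](C)[CH2:6][C:3](c1ccncc1)=[O:5]>>C[B:8](C)[O:5][C:3](c1ccncc1)=[CH2:6]`: B8-O5 has to form and B8-C6 has to break. As drawn, from left to right, this step is a 1,3-shift of boron from carbon to oxygen in an alpha-boryl ketone. The starting molecule, `C[B:8](C)[CH2:6][C:3](=[O:5])c1ccncc1`, is a ketone. Its carbonyl carbon C3 carries the double bond to O5, a pyridine ring and the methylene carbon C6. The pyridine is a six-membered ring with one nitrogen, joined to C3 through the ring carbon across from that nitrogen. C6 bears two hydrogens and links C3 to boron. B8 has three bonds, all to carbon: one to C6 and one to each of two methyl groups. The chain of B8, C6, C3 and O5 has four atoms, with boron and oxygen at its two ends, and the drawing shows no formal charge. The product, `[CH2:6]=[C:3]([O:5][B:8](C)C)c1ccncc1`, is a boron enolate: O5 now bears the dimethylboryl group, C6-C3 rises to a double bond, C3-O5 drops to a single bond, and C6 is a terminal methylene. Electronic energies in the gas phase, barriers from the reactant at its lowest located minimum; both levels on geometries from B3LYP-D3(BJ)/def2-SVP. At B3LYP-D3(BJ)/def2-SVP this step's barrier is 10.1 kcal/mol, at B3LYP-D3(BJ)/def2-TZVP 11.8 kcal/mol: a move by +1.7 kcal/mol. In its class, 65 steps computed alike, the same change comes to +1.4 kcal/mol in the median and to between +0.7 kcal/mol and +1.7 kcal/mol in eight of ten: this step lies at the upper edge of that span. The barrier at B3LYP-D3(BJ)/def2-TZVP of a next step computed alike is estimated by its barrier at B3LYP-D3(BJ)/def2-SVP with the class's median added, give or take 0.7 kcal/mol: eight of ten or more of the counted steps lay inside. Left as it stands, this step's 10.1 kcal/mol at B3LYP-D3(BJ)/def2-SVP lies 1.7 kcal/mol from its barrier at B3LYP-D3(BJ)/def2-TZVP; adding the median gives 11.5 kcal/mol and leaves 0.3 kcal/mol: within the allowance. This step belongs to the 65 steps counted.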